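This case begins with a forecaster who saw the structures, the bonds that change, the level, the medium and what was asked; no number of the calculation was in view. The reaction as drawn is `Cc1cc(C(=O)C(F)(F)F)c[n:2]c1.C[C:4](=[O:1])[O:6][OH:5]>>Cc1cc(C(=O)C(F)(F)F)c[n+:2]([O-:5])c1.C[C:4]([OH:1])=[O:6]`. The step drawn here, read from left to right, is an oxidation of a pyridine at nitrogen to its N-oxide by a peracid. Partner A is `Cc1c[n:2]cc(C(=O)C(F)(F)F)c1`, which bears N2, and partner B is `C[C:4](=[O:1])[O:6][OH:5]`, which bears O1, H5, C4, O5 and O6.

Partner A is a six-membered ring with one nitrogen, and it carries a methyl group and a trifluoroacetyl group. The ring nitrogen is N2. In partner B, C4 carries a methyl group, is double-bonded to O1 and single-bonded to O6. O6 is joined to O5, and O5 carries H5. Reading across the arrow, the new bond N2-O5 forms, O5-O6 breaks, O5-H5 breaks and the new bond H5-O1 forms. In the drawing, O6-C4 rises to a double bond and C4-O1 drops to a single bond.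

The forecaster reasoned that the trifluoroacetyl group would pull electron density away from N2 and make its lone pair a poorer nucleophile. It reasoned that the methyl group would give back too little to compensate. The forecaster concluded that the barrier should sit noticeably above that of a plain pyridine. The forecaster expected the cost of bringing two molecules together to add to that free-energy barrier. The forecaster pictured the stretching of O5-O6 and the approach of N2 to O5 as well advanced while H5 would still be mostly attached to O5. O5-H5 should be only slightly lengthened, and H5-O1 should still be long. The forecaster judged that the partly broken O5-O6 and the lagging proton would balance, which would make the transition state central.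

From here on, the level is ωB97X-D/def2-TZVP//B3LYP-D3(BJ)/def2-SVP in the gas phase, the energies are given in free energy (low modes after Grimme, 1 M) and a barrier is counted from the separated molecules, unless something else is named. The saddle point carries a single imaginary frequency of 431i cm-1, and the path runs in one stage. The calculation first gives a 15.0 kcal/mol barrier above the separated molecules, in electronic energy at B3LYP-D3(BJ)/def2-SVP in the gas phase. Next comes a 35.4 kcal/mol barrier above the separated molecules, in free energy (low modes after Grimme, 1 M) at ωB97X-D/def2-TZVP//B3LYP-D3(BJ)/def2-SVP in the gas phase. The blind forecast of 26.0 kcal/mol for the barrier in free energy (low modes after Grimme, 1 M) above the separated molecules at ωB97X-D/def2-TZVP//B3LYP-D3(BJ)/def2-SVP in the gas phase turned out 9.4 kcal/mol too low. For the whole step the calculation arrives at a reaction energy of -22.0 kcal/mol between the separate, relaxed molecules of the two sides, in free energy (low modes after Grimme, 1 M) at ωB97X-D/def2-TZVP//B3LYP-D3(BJ)/def2-SVP in the gas phase.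

What each partner pays to reach the saddle point is a separate question: the electronic distortion energy of partner A at B3LYP-D3(BJ)/def2-SVP in the gas phase, 1.5 kcal/mol, is smaller than that of partner B, 34.4 kcal/mol. Against this stands an electronic interaction energy of -21.0 kcal/mol between the two distorted partners at the transition state at B3LYP-D3(BJ)/def2-SVP in the gas phase. On the orbital side, the gap from the HOMO of partner B to the LUMO of partner A at B3LYP-D3(BJ)/def2-SVP, 5.1 eV, is smaller than the gap from the HOMO of partner A to the LUMO of partner B at B3LYP-D3(BJ)/def2-SVP, 6.9 eV.

The geometry comes next, beginning with the proton. The hydroxyl group of the peracid starts from an O5-H5 distance of 1.00 Å at the reactant end of the path and stands at an O5-H5 distance of 1.02 Å at the transition state. The forecast of 1.02 Å for O5-H5 turned out exactly right, which counts as a hit. On the receiving side the saddle point has an H5-O1 distance of 1.56 Å. The forecast of 1.65 Å for H5-O1 turned out 0.09 Å too long, which counts as a hit. The peroxide link starts from an O5-O6 distance of 1.43 Å at the reactant end of the path and stands at an O5-O6 distance of 1.91 Å at the transition state. The saddle point also has an N2-O5 distance of 1.79 Å, on the way to an N2-O5 distance of 1.28 Å at the product end of the path.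

The bond orders are of Wiberg's kind, in the IAO basis and the charges are IAO charges, at B3LYP-D3(BJ)/def2-SVP. The calculation places a charge of -0.23 e on N2 at the reactant end of the path and a charge of -0.02 e on N2 at the transition state. On the leaving side it has a charge of -0.18 e on O6 at the reactant end of the path and a charge of -0.39 e on O6 at the transition state. Along the reaction coordinate, O5-O6 makes up 47% of the stretching of the four forming and breaking bonds in the imaginary mode, and N2-O5 makes up 44% of the stretching of the four forming and breaking bonds in the imaginary mode.

The remaining question concerns the bonds one by one. O5-O6 has covered 55% of the way to its product bond order at the transition state, and N2-O5 has covered 38% of the way to its product bond order. For the proton's two bonds, H5-O1 has covered 27% of the way to its product bond order, and O5-H5 has covered 6% of the way to its product bond order. On average the four forming and breaking bonds stand at 32% of their change in bond order. The blind forecast that the transition state would be central does not hold: the saddle point is early.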